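`COC(=O)[N-:7][N+:2](C)=[CH2:4].C1COC([C:3]#[CH:8])O1`

Start with the bonds, everyone: C4-C3 and N7-C8 have to form, in `COC(=O)[N-:7][N+:2](C)=[CH2:4].C1COC([C:3]#[CH:8])O1>>COC(=O)[N:7]1[N:2](C)[CH2:4][C:3](C2OCCO2)=[CH:8]1`. As drawn, from left to right, this step is a 1,3-dipolar cycloaddition of an azomethine imine to an alkyne. Read the left-hand partner with me. You have a chain of three atoms: C4, N2 and N7. C4 is a methylene carbon, double-bonded to N2. N2 bears a methyl group and the formal positive charge. N7 bears the ester group and the formal negative charge. Now the other partner. Its triple bond runs between C3 and C8. C8 is the end carbon and bears a hydrogen, and C3 carries a five-membered ring with two oxygens in it.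

Each end of the chain meets one end of the triple bond: C4 meets C3, and N7 meets C8. N2 still links C4 to N7, so a ring closes. The product holds a five-membered ring with two neighbouring nitrogens. C4-N2 drops to a single bond. C3-C8, triple as drawn on the left, is double in the product. There the ester group stays on N7, the methyl group on N2, and the oxygen ring on C3.

That is what you can read from the drawing, so now turn to the calculation. Take this as the ground rule: what follows is electronic energy at B3LYP-D3(BJ)/def2-SVP in the gas phase, with each barrier counted from the complex of the two partners, wherever nothing else is named. Also, the bond orders are of Wiberg's kind, in the IAO basis.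

How far apart are C4 and C3, and N7 and C8, close to the start of the stretch in which the bonds change? The point at 1% of the stretch of the path in which the bonds change has an electronic energy at B3LYP-D3(BJ)/def2-SVP in the gas phase of 4.1 kcal/mol above the complex of the two partners, with 2.78 Å for C4-C3 (bond order 0.06), 2.53 Å for N7-C8 (0.08).

Where does the transition state lie? The transition state is reached at 35% of the stretch of the path in which the bonds change.

How high is it? The climb comes out as a barrier of 8.2 kcal/mol above the complex of the two partners, in electronic energy at B3LYP-D3(BJ)/def2-SVP in the gas phase. Beside it goes a barrier of 10.9 kcal/mol above the complex of the two partners, in electronic energy at ωB97M-V/def2-TZVP//B3LYP-D3(BJ)/def2-SVP in the gas phase.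

How far have the two forming bonds come at that point? The two forming bonds have made 24% of their change in bond order at the transition state, on average: by that measure (under 40% early, over 60% late) it is early; where it lies on the way, in per cent of the stretch, is another measure. The path runs in one stage.

Move on along the path and look again at C4-C3 and N7-C8: the point at 97% of the stretch of the path in which the bonds change has an electronic energy at B3LYP-D3(BJ)/def2-SVP in the gas phase of 41.2 kcal/mol below the complex of the two partners, with 1.55 Å for C4-C3 (bond order 0.96), 1.51 Å for N7-C8 (1.00). The point at 97% of that stretch is not the path's end: its energy stands 21.9 kcal/mol above the minimum at the product end of the path. The calculation gives a -63.1 kcal/mol reaction energy between the minima at the two ends of the path, in electronic energy at B3LYP-D3(BJ)/def2-SVP in the gas phase.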